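`C[C:6](=[O:3])/[C:7](N)=[C:8](\C)N`

Bonds to keep straight: C8-O3 forms, and that is the only new bond. Nothing on the list breaks outright; the other three changes are shifts of bond order. C7-C8 drops to a single bond, C7-C6 rises to a double bond, C6-O3 drops to a single bond.

Starting material is `C[C:6](=[O:3])/[C:7](N)=[C:8](\C)N`. O3 is the carbonyl oxygen on C6. C6 is bonded to C7, and C7 is double-bonded to C8. Both C7 and C8 carry an amino group; C6 and C8 each carry a methyl group. Product is `C[C:6]1=[C:7](N)[C@:8](C)(N)[O:3]1`, where O3 bridges C6 and C8, so the chain O3, C6, C7, C8 has closed on itself. C8 ends up with four single bonds: to its methyl group, its amino group, C7 and O3. At the saddle point the reacting atoms form a ring of four atoms.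

Geometries of the saddle point and of the minima on both sides come from B3LYP-D3(BJ)/def2-SVP; every other level below is a single point on those geometries.

Questions for these notes. How high is the barrier at the geometry's own level? What does each of the other levels give for it, and how far does the number differ from level to level? And where does the product minimum lie relative to the reactant minimum?

Convention: unless something else is named, an energy here is an electronic energy at B3LYP-D3(BJ)/def2-SVP in the gas phase, and a barrier is counted from the minimum at the reactant end of the path.

The ring closure has a 39.4 kcal/mol barrier in electronic energy above the minimum at the reactant end of the path at B3LYP-D3(BJ)/def2-SVP in the gas phase. For the end point the calculation finds a reaction energy in electronic energy between the minima at the two ends of the path at B3LYP-D3(BJ)/def2-SVP in the gas phase that comes to 32.7 kcal/mol.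

Now the same level minus its dispersion term, which yields a 38.8 kcal/mol barrier in electronic energy above the minimum at the reactant end of the path at B3LYP/def2-SVP//B3LYP-D3(BJ)/def2-SVP in the gas phase. As for the term itself, at B3LYP-D3(BJ)/def2-SVP, in electronic energy, the D3(BJ) dispersion term moves the barrier, counted from the minimum at the reactant end of the path, by 0.6 kcal/mol, which counts as about the same. The end point here has a reaction energy in electronic energy between the minima at the two ends of the path at B3LYP/def2-SVP//B3LYP-D3(BJ)/def2-SVP in the gas phase that comes to 31.5 kcal/mol.

Next level in the series: the computed result is a 39.5 kcal/mol barrier in electronic energy above the minimum at the reactant end of the path at M06-2X/def2-TZVP//B3LYP-D3(BJ)/def2-SVP in the gas phase. Against the geometry's own level, in electronic energy in the gas phase, the change from B3LYP-D3(BJ)/def2-SVP to M06-2X/def2-TZVP//B3LYP-D3(BJ)/def2-SVP moves the barrier, counted from the minimum at the reactant end of the path, by 0.1 kcal/mol, which counts as about the same. With it goes a reaction energy in electronic energy between the minima at the two ends of the path at M06-2X/def2-TZVP//B3LYP-D3(BJ)/def2-SVP in the gas phase that comes to 28.2 kcal/mol.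

Remaining level: the closure comes with a 36.8 kcal/mol barrier in electronic energy above the minimum at the reactant end of the path at ωB97M-V/def2-TZVP//B3LYP-D3(BJ)/def2-SVP in the gas phase. The product end has a reaction energy in electronic energy between the minima at the two ends of the path at ωB97M-V/def2-TZVP//B3LYP-D3(BJ)/def2-SVP in the gas phase that comes to 27.4 kcal/mol. For the shift, in electronic energy in the gas phase, the change from B3LYP-D3(BJ)/def2-SVP to ωB97M-V/def2-TZVP//B3LYP-D3(BJ)/def2-SVP lowers the barrier, counted from the minimum at the reactant end of the path, by 2.6 kcal/mol.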